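In `O=[CH:8][NH:2]C[C:5](=O)[OH:7]>>O=[C:5]1C[NH:2]1.O=[CH:8][OH:7]`, a formyl group sits on the nitrogen N2, and a carboxylic acid group stands one methylene carbon away from that nitrogen. A carbon-nitrogen bond forms, a carbon-oxygen bond forms, a carbon-nitrogen bond breaks and a carbon-oxygen bond breaks: this step and the other members of its class, steps that start from one molecule, taken from two public data sets and computed anew, share this pattern of bonds. In the steps of one class the same bonds change and the same ones share an atom; the members have at most 9 non-hydrogen atoms.

The reactant is formylglycine, an amide at N2. N2 bears one hydrogen, the formyl carbon C8 and the methylene carbon. C8 bears one hydrogen and a doubly bonded oxygen. C5 is the acid carbon: it bears the methylene carbon, a doubly bonded oxygen and the hydroxyl oxygen O7, and O7 bears one hydrogen. The methylene carbon is the one atom between N2 and C5, and it bears two hydrogens. The four labelled atoms lie in one chain, C8 to N2 to the methylene carbon to C5 to O7, and the two ends of this chain are the atoms that become bonded.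

At the formyl carbon, the N2-C8 bond breaks and the C8-O7 bond forms. At the acid carbon, the C5-O7 bond breaks and the N2-C5 bond forms. At the saddle point, the reacting atoms N2, C5, O7 and C8 form a ring of four atoms.

Two molecules result. One is an aziridinone, whose new three-membered ring holds N2, C5 and the methylene carbon, with C5 now bonded to N2 in place of O7. The other is formic acid, in which C8 now bears O7 in place of N2.

Measured from the minimum at the reactant end of the path, the two barriers share one level, B3LYP-D3(BJ)/def2-SVP, which also gave geometries and harmonic frequencies; the gas counts as ideal, 1 atm, 298.15 K; in this class one molecule passes through the saddle point. A free energy of activation holds more than the electronic barrier: the changes in zero-point energy and thermal enthalpy, and the entropy change times minus the temperature. -0.9 kcal/mol: that is the correction of this step, whose barrier is 93.3 kcal/mol in electronic energy and 92.4 kcal/mol in free energy. Counted over 104 of the class's steps, the correction has a median of -4.1 kcal/mol; the middle four fifths reach from -5.5 kcal/mol to -2.4 kcal/mol; the step told here lies over that range. With 4.1 kcal/mol taken off, the electronic barrier met the barrier in free energy within 1.7 kcal/mol in at least four of five counted steps; the same serves for a further step of the class. Tried on this step: 93.3 kcal/mol with 4.1 kcal/mol taken off comes to 89.2 kcal/mol; the calculation gives 92.4 kcal/mol: 3.2 kcal/mol off, outside the margin.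

How often such an estimate holds was counted on some computed cases of the class; for further cases it may hold less often.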